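Which groups sit on the reacting atoms of `C[C:4](=O)[CH:9](N)[CH2:7][OH:8]>>N[CH:9]=[CH2:7].C[C:4](=O)[OH:8]`? In the reactant, `C[C:4](=O)[CH:9](N)[CH2:7][OH:8]`, C4 is a ketone carbon bearing a methyl group and the carbonyl oxygen. C9, bonded to C4, bears an amino group and one hydrogen. C7, bonded to C9, is a methylene carbon bearing the hydroxyl oxygen O8.

The steps of one class all share one pattern of changing bonds between the same elements; in this step a carbon-oxygen bond forms, a carbon-carbon bond breaks, a carbon-oxygen bond breaks and a carbon-carbon single bond becomes a double bond; the members are steps that start from one molecule, taken from two public data sets and computed anew. Membership goes by the changing bonds and by which of them share an atom, not by what else the molecule bears; the largest member has 10 non-hydrogen atoms.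

Which bonds change, and between which atoms? C9-C4 breaks, and this parts the acetyl unit from the carbon that bears the amino group. C7-O8 breaks, and this takes the hydroxyl oxygen off the methylene carbon. C4-O8 forms, and this puts that same oxygen on the carbonyl carbon. C9-C7 rises to a double bond.

Which atoms make up the ring? At the saddle point the reacting atoms C4, C9, C7 and O8 form a ring of four atoms.

What is new in the products? C4 now bears O8 as a hydroxyl group beside its carbonyl oxygen, and that makes the carboxylic acid `CC(=O)O`. The new double bond stands in `[CH2:7]=[CH:9]N`, with the amino group on C9 and C7 as a methylene end.

Both barriers are electronic energies in the gas phase, counted from the minimum at the reactant end of the path, on geometries from B3LYP-D3(BJ)/def2-SVP.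

This step's barrier reads 62.2 kcal/mol at B3LYP-D3(BJ)/def2-SVP and 64.4 kcal/mol at ωB97M-V/def2-TZVP, a move by +2.2 kcal/mol. That move has a median of +3.6 kcal/mol in its class (343 steps computed alike) and runs from +0.9 kcal/mol to +6.6 kcal/mol in eight of ten: this step lies inside that span. Take the barrier at B3LYP-D3(BJ)/def2-SVP of a next step computed alike and add the median of its class; the barrier at ωB97M-V/def2-TZVP should lie within 3.0 kcal/mol of that: of the steps counted, eight of ten or more bear that out. With nothing added this step's barriers at B3LYP-D3(BJ)/def2-SVP and at ωB97M-V/def2-TZVP lie 2.2 kcal/mol apart; the sum with the median, 65.8 kcal/mol, is 1.4 kcal/mol off, within the allowance. This step is one of the 343 steps counted.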